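In `C1C[N+:2]([O-:5])=[CH:9]C1.N#CC[C:4]#[CH:7]>>N#CC[C:4]1=[CH:7][O:5][N:2]2CCC[C@@H:9]21`, N2 sits in a five-membered ring and carries O5 as well as a double bond to C9, and C9 bears one hydrogen and a ring methylene. On the other side, C7 is the bare end of the triple bond, while C4 carries a methylene that bears the cyano group. The step drawn here, read from left to right, is a 1,3-dipolar cycloaddition of a nitrone to an alkyne. Two bonds form, C9-C4 and O5-C7, and the product holds a new ring of five atoms. C9-N2 drops to a single bond, and the product shows a double bond at C4-C7.

From the structures one would expect the ring to hold the nitrone locked in a reactive geometry and to raise its ground-state energy somewhat. The forecaster reasoned that the cyano group would activate the alkyne mildly through induction, since it stands out of conjugation. The forecaster judged that joining C4 to C9 and C7 to O5 would be somewhat harder than the opposite orientation, but that this path would remain an ordinary one for a weakly activated alkyne. The forecaster also reasoned that trading the alkyne pi bond and the carbon-nitrogen pi bond for two new single bonds should be strongly downhill.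

Here the level is ωB97M-V/def2-TZVP//B3LYP-D3(BJ)/def2-SVP in the gas phase, energies are told in electronic energy and a barrier is measured from the separated molecules, save where something else is named. The calculation finds an 11.0 kcal/mol barrier in electronic energy above the separated molecules at ωB97M-V/def2-TZVP//B3LYP-D3(BJ)/def2-SVP in the gas phase. The blind forecast of 17.5 kcal/mol for the barrier in electronic energy above the separated molecules at ωB97M-V/def2-TZVP//B3LYP-D3(BJ)/def2-SVP in the gas phase came out 6.5 kcal/mol too high.

Zero-point energy is the vibrational energy that a molecule keeps even at absolute zero. With that term included, the step faces a 12.4 kcal/mol barrier in electronic energy with zero-point energy above the separated molecules at ωB97M-V/def2-TZVP//B3LYP-D3(BJ)/def2-SVP in the gas phase. The enthalpy counterpart is an 11.9 kcal/mol barrier in enthalpy above the separated molecules at ωB97M-V/def2-TZVP//B3LYP-D3(BJ)/def2-SVP in the gas phase. Free energy brings a 24.8 kcal/mol barrier in free energy (harmonic, 1 atm) above the separated molecules at ωB97M-V/def2-TZVP//B3LYP-D3(BJ)/def2-SVP in the gas phase. Treating the low modes after Grimme gives a 25.5 kcal/mol barrier in free energy (low modes after Grimme, 1 atm) above the separated molecules at ωB97M-V/def2-TZVP//B3LYP-D3(BJ)/def2-SVP in the gas phase. A change of standard state yields a 22.9 kcal/mol barrier in free energy (harmonic, 1 M) above the separated molecules at ωB97M-V/def2-TZVP//B3LYP-D3(BJ)/def2-SVP in the gas phase and a 23.6 kcal/mol barrier in free energy (low modes after Grimme, 1 M) above the separated molecules at ωB97M-V/def2-TZVP//B3LYP-D3(BJ)/def2-SVP in the gas phase.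

The count can also start from the minimum at the reactant end of the path, where the two partners form a complex. From there the calculation has a 19.6 kcal/mol barrier in electronic energy above the complex of the two partners at ωB97M-V/def2-TZVP//B3LYP-D3(BJ)/def2-SVP in the gas phase. The same starting point carries a 22.8 kcal/mol barrier in free energy (harmonic, 1 atm) above the complex of the two partners at ωB97M-V/def2-TZVP//B3LYP-D3(BJ)/def2-SVP in the gas phase. Counted from the complex of the two partners the barrier in electronic energy at B3LYP-D3(BJ)/def2-SVP in the gas phase is 10.5 kcal/mol higher than counted from the separated molecules. One caution: in a basis of this size each partner borrows the other's basis functions once the two are close, which lowers the complex and the transition state by a few kcal/mol against the separated molecules (basis-set superposition).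

The path ends with a reaction energy that comes to -43.9 kcal/mol in electronic energy between the minima at the two ends of the path at ωB97M-V/def2-TZVP//B3LYP-D3(BJ)/def2-SVP in the gas phase. The optimisation method gives a reaction energy that comes to -41.9 kcal/mol in electronic energy between the minima at the two ends of the path at B3LYP-D3(BJ)/def2-SVP in the gas phase. The two sides as free molecules show a reaction energy that comes to -52.4 kcal/mol in electronic energy between the separate, relaxed molecules of the two sides at ωB97M-V/def2-TZVP//B3LYP-D3(BJ)/def2-SVP in the gas phase. On the overall energy of the step, the blind forecast of -41.0 kcal/mol for the reaction energy in electronic energy between the separate, relaxed molecules of the two sides at ωB97M-V/def2-TZVP//B3LYP-D3(BJ)/def2-SVP in the gas phase came out 11.4 kcal/mol too high.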